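The two reactants are a diazo compound whose diazo carbon also carries a cyano group and a methyl ester group, and methyl acrylate, a terminal alkene bearing a methyl ester group: `COC(=O)[C:2](C#N)=[N+:9]=[N-:8].COC(=O)[CH:5]=[CH2:1]>>COC(=O)[C@@:2]1(C#N)[N:9]=[N:8][C@H:5](C(=O)OC)[CH2:1]1`. The product as drawn is a five-membered ring that holds an azo unit. Two bonds form, C2-C1 and N8-C5. In the calculation, at the reactant end of the path the two partners lie side by side in one complex.

In the order reactant end of the path, transition state, product end, the bonds that change have these Wiberg orders (IAO basis, at B3LYP-D3(BJ)/def2-SVP): C2-C1 0.00, 0.40, 0.97; N8-C5 0.00, 0.33, 0.96; C2-N9 1.26, 1.13, 0.89; C1-C5 1.91, 1.47, 0.99; N9-N8 2.50, 2.32, 2.00. For the carbon-carbon bond C2-C1 and the nitrogen-carbon bond N8-C5, the bonds that form or break have come about equally far at the transition state: between 35% and 41% of their change in bond order. Over the bonds that form or break (C2-C1 and N8-C5), and not over those that only change their order, the synchronicity at the transition state comes to 0.91; at 1 all of them would have gone through the same share of their change in bond order.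

The IAO charges on the labelled atoms, at B3LYP-D3(BJ)/def2-SVP, in e, again at the reactant end of the path, the transition state and the product end: C2 -0.15, -0.05, 0.01; N9 0.27, 0.12, -0.09; N8 0.01, 0.00, -0.07; C1 -0.21, -0.24, -0.27; C5 -0.19, -0.20, -0.08. N9 is the central nitrogen of the diazo group, drawn with a formal positive charge in the reactant and as an uncharged azo nitrogen in the ring; the largest shift toward negative charge among the labelled atoms on the way to the transition state is N9's: 0.15 e. C2 is the diazo carbon, joined to the cyano group, to the ester carbonyl carbon and to N9, and in the product it is the quaternary ring carbon. According to the computed charges, among the labelled atoms C2 has become more positive by 0.10 e on the way to the transition state, more than any other. Added up over the changing bonds that end at one atom, the Wiberg orders at the reactant end of the path, at the transition state and at the product end come to: N9 (C2-N9 and N9-N8): 3.76, 3.45, 2.89, at the transition state neither lowest nor highest by as much as 0.10; C2 (C2-C1 and C2-N9): 1.26, 1.53, 1.86, at the transition state neither lowest nor highest by as much as 0.10.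

The reacting atoms C1, C2, N9, N8 and C5 make up a ring of five atoms at the transition state, and the cycloaddition of the diazo ester to the acrylate passes over a 17.8 kcal/mol barrier in electronic energy above the separated molecules at ωB97M-V/def2-TZVP//B3LYP-D3(BJ)/def2-SVP in the gas phase.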